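Here is my step as drawn: `FC(F)[C:5]1=[C:4](Cl)[CH2:8][N:7]=[N:1][CH2:6]1>>FC(F)[C:5]([C:4](Cl)=[CH2:8])=[CH2:6].[N:7]#[N:1]`. Two bonds have to break: C8-N7 and C6-N1. No bond forms between atoms that were unbonded. The rest is a change of order. C8-C4 rises to a double bond. C5-C6 rises to a double bond. C4-C5 drops to a single bond. N1-N7 rises to a triple bond.

Now the ring. It has six atoms: C5, C4, C8, N7, N1 and C6. Chlorine sits on C4 and the difluoromethyl group on C5. The step drawn here, read from left to right, is a retro-Diels-Alder loss of dinitrogen from a 3,6-dihydropyridazine to a diene. Two molecules come out: the diene `C=C(Cl)C(=C)C(F)F` and dinitrogen `N#N`.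

I fix the structures next. The saddle point and the minima on both sides were optimised at B3LYP-D3(BJ)/def2-SVP. Every other level here is a single point on those same structures. Two questions are open. How high is the barrier? And what does each level give, set against the level of the geometry?

The level is B3LYP-D3(BJ)/def2-SVP in the gas phase and the energies are given in electronic energy, unless something else is named; a barrier is counted from the reactant at its lowest located minimum. I start with the level of the geometry. The calculation gives a barrier of 11.2 kcal/mol in electronic energy above the reactant at its lowest located minimum at B3LYP-D3(BJ)/def2-SVP in the gas phase. For the whole step I get a -29.7 kcal/mol reaction energy in electronic energy between the separate, relaxed molecules of the two sides at B3LYP-D3(BJ)/def2-SVP in the gas phase. Those are my two reference numbers.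

I go on with the names that begin like the geometry's own. What does B3LYP/6-31G(d) give on the same structures? The climb comes out as a barrier of 10.8 kcal/mol in electronic energy above the reactant at its lowest located minimum at B3LYP/6-31G(d)//B3LYP-D3(BJ)/def2-SVP in the gas phase. For the whole step there is a -32.2 kcal/mol reaction energy in electronic energy between the separate, relaxed molecules of the two sides at B3LYP/6-31G(d)//B3LYP-D3(BJ)/def2-SVP in the gas phase. Going from B3LYP-D3(BJ)/def2-SVP to B3LYP/6-31G(d)//B3LYP-D3(BJ)/def2-SVP, in electronic energy in the gas phase, moves the barrier, counted from the reactant at its lowest located minimum, by 0.4 kcal/mol, which counts as about the same.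

The next name swaps the basis set. Its single point yields a barrier of 9.4 kcal/mol in electronic energy above the reactant at its lowest located minimum at B3LYP-D3(BJ)/def2-TZVP//B3LYP-D3(BJ)/def2-SVP in the gas phase. Beside it stands a -35.5 kcal/mol reaction energy in electronic energy between the separate, relaxed molecules of the two sides at B3LYP-D3(BJ)/def2-TZVP//B3LYP-D3(BJ)/def2-SVP in the gas phase. Going from B3LYP-D3(BJ)/def2-SVP to B3LYP-D3(BJ)/def2-TZVP//B3LYP-D3(BJ)/def2-SVP, in electronic energy in the gas phase, lowers the barrier, counted from the reactant at its lowest located minimum, by 1.8 kcal/mol.

Now I change the functional. The computed climb is a barrier of 12.4 kcal/mol in electronic energy above the reactant at its lowest located minimum at M06-2X/6-311+G(d,p)//B3LYP-D3(BJ)/def2-SVP in the gas phase. The whole step comes with a -35.7 kcal/mol reaction energy in electronic energy between the separate, relaxed molecules of the two sides at M06-2X/6-311+G(d,p)//B3LYP-D3(BJ)/def2-SVP in the gas phase. Going from B3LYP-D3(BJ)/def2-SVP to M06-2X/6-311+G(d,p)//B3LYP-D3(BJ)/def2-SVP, in electronic energy in the gas phase, raises the barrier, counted from the reactant at its lowest located minimum, by 1.2 kcal/mol.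

I keep that functional and swap the basis set. Here I read a barrier of 12.6 kcal/mol in electronic energy above the reactant at its lowest located minimum at M06-2X/def2-TZVP//B3LYP-D3(BJ)/def2-SVP in the gas phase. With it goes a -36.8 kcal/mol reaction energy in electronic energy between the separate, relaxed molecules of the two sides at M06-2X/def2-TZVP//B3LYP-D3(BJ)/def2-SVP in the gas phase. Going from B3LYP-D3(BJ)/def2-SVP to M06-2X/def2-TZVP//B3LYP-D3(BJ)/def2-SVP, in electronic energy in the gas phase, raises the barrier, counted from the reactant at its lowest located minimum, by 1.4 kcal/mol.

One name remains on my list. Its single point yields a barrier of 13.7 kcal/mol in electronic energy above the reactant at its lowest located minimum at ωB97M-V/def2-TZVP//B3LYP-D3(BJ)/def2-SVP in the gas phase. For the whole step I note a -35.6 kcal/mol reaction energy in electronic energy between the separate, relaxed molecules of the two sides at ωB97M-V/def2-TZVP//B3LYP-D3(BJ)/def2-SVP in the gas phase. Going from B3LYP-D3(BJ)/def2-SVP to ωB97M-V/def2-TZVP//B3LYP-D3(BJ)/def2-SVP, in electronic energy in the gas phase, raises the barrier, counted from the reactant at its lowest located minimum, by 2.5 kcal/mol.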